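`C#C[C@@:8]12C[O:5][C@@H:7]1C2`

Look at the bonds that have to change before anything else. C8-H7 forms, C7-H7 breaks and C8-C7 breaks. That is the whole bookkeeping of made and broken bonds, and you can read it straight off the two drawings. The reactant is `C#C[C@@:8]12C[O:5][C@@H:7]1C2`: C8 carries the ethynyl group and is bonded to C7, and C7 holds both O5 and the hydrogen H7. The product is `C#C[C@@H:8]1C[O+:5]=[C-:7]C1`. What has happened to H7? It now stands on C8, the neighbour of the carbon it left. And C7? It is drawn with a negative formal charge, next to O5 with a positive one, and the bond between them is drawn double.

Which atoms are tied up at the saddle point? Three of the four named atoms form a ring there, and one bond that changes lies outside that ring.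

Now the matter of today. The saddle point and the minima on either side of it were optimised at B3LYP-D3(BJ)/def2-SVP in the gas phase. Every other level you will hear about is a single point on those same structures. How high is the barrier at each of these levels? How far does each number stand from the one at the geometry's own level? Keep both questions open while we fix the convention: barriers are counted from the minimum at the reactant end of the path; unless something else is named they are given in electronic energy, in the gas phase, at B3LYP-D3(BJ)/def2-SVP.

Start with the barriers. Here on the geometries optimised at B3LYP-D3(BJ)/def2-SVP, the saddle point's and those of the minima on both sides, the barrier in electronic energy above the minimum at the reactant end of the path in the gas phase comes to 59.8 kcal/mol at B3LYP-D3(BJ)/def2-SVP, 60.2 kcal/mol at B3LYP/def2-SVP, 61.5 kcal/mol at M06-2X/def2-TZVP and 59.2 kcal/mol at ωB97M-V/def2-TZVP.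

You also want to know where the product minimum lies. The geometry's own level yields a 9.2 kcal/mol reaction energy in electronic energy between the minima at the two ends of the path at B3LYP-D3(BJ)/def2-SVP in the gas phase. Leaving out the dispersion term, you find a 9.8 kcal/mol reaction energy in electronic energy between the minima at the two ends of the path at B3LYP/def2-SVP//B3LYP-D3(BJ)/def2-SVP in the gas phase. The next level has an 11.5 kcal/mol reaction energy in electronic energy between the minima at the two ends of the path at M06-2X/def2-TZVP//B3LYP-D3(BJ)/def2-SVP in the gas phase. From the fourth level comes a 7.7 kcal/mol reaction energy in electronic energy between the minima at the two ends of the path at ωB97M-V/def2-TZVP//B3LYP-D3(BJ)/def2-SVP in the gas phase.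

Now to the second question, the shifts of the barrier, with the levels in the same order. Set against B3LYP-D3(BJ)/def2-SVP, B3LYP/def2-SVP//B3LYP-D3(BJ)/def2-SVP moves the barrier, counted from the minimum at the reactant end of the path, by 0.4 kcal/mol, which counts as about the same, both in electronic energy in the gas phase. Set against B3LYP-D3(BJ)/def2-SVP, M06-2X/def2-TZVP//B3LYP-D3(BJ)/def2-SVP raises the barrier, counted from the minimum at the reactant end of the path, by 1.7 kcal/mol, both in electronic energy in the gas phase. Set against B3LYP-D3(BJ)/def2-SVP, ωB97M-V/def2-TZVP//B3LYP-D3(BJ)/def2-SVP moves the barrier, counted from the minimum at the reactant end of the path, by 0.6 kcal/mol, which counts as about the same, both in electronic energy in the gas phase.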